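`Nc1cc[cH:6][nH:4]1`

Three atoms make up the ring in which everything happens at the saddle point: N4, H6 and C6. The starting material is `Nc1cc[cH:6][nH:4]1`, a five-membered ring with an amino group on one carbon next to the ring nitrogen and a plain carbon, C6, on the other side of it. C6 carries H6, and N4 is its direct neighbour. In the step `Nc1cc[cH:6][nH:4]1>>NC1=CC=[C-:6][NH2+:4]1` the hydrogen hops across to that neighbour. C6-H6 breaks and N4-H6 forms. What is left, `NC1=CC=[C-][NH2+]1`, has a nitrogen with two hydrogens and a formal positive charge, and right beside it a carbon with no hydrogen and a formal negative charge. Nothing else in the drawing is touched: the amino group stays where it was, and the other ring carbons keep their hydrogens.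

For somebody who plans routes and only reads calculations, a few plain questions come up. How high is the climb to that three-membered arrangement of N4, H6 and C6? How much does the figure move when the same structures are handed to another method? And what does the dispersion term do to it?

A word on conventions comes before any figure: unless something else is named, an energy here is an electronic energy at B3LYP-D3(BJ)/def2-SVP in the gas phase, and a barrier is counted from the minimum at the reactant end of the path. The saddle point and the minima on either side of it were located with B3LYP-D3(BJ)/def2-SVP, and the other methods only re-evaluate the energy on those structures.

As for the height of the climb, on the geometries optimised at B3LYP-D3(BJ)/def2-SVP, the saddle point's and those of the minima on both sides, the barrier in electronic energy above the minimum at the reactant end of the path in the gas phase comes to 92.5 kcal/mol at B3LYP/def2-SVP, 90.7 kcal/mol at M06-2X/def2-TZVP and 92.1 kcal/mol at B3LYP-D3(BJ)/def2-SVP.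

The energy of the charge-separated product against the starting ring is a separate matter. Without the dispersion term the calculation gives a reaction energy of 81.5 kcal/mol in electronic energy between the minima at the two ends of the path at B3LYP/def2-SVP//B3LYP-D3(BJ)/def2-SVP in the gas phase. With the method that found the structures it gives a reaction energy of 81.1 kcal/mol in electronic energy between the minima at the two ends of the path at B3LYP-D3(BJ)/def2-SVP in the gas phase. The third method gives a reaction energy of 78.4 kcal/mol in electronic energy between the minima at the two ends of the path at M06-2X/def2-TZVP//B3LYP-D3(BJ)/def2-SVP in the gas phase.

Now the shifts in the barrier, seen from the method of the structures. On the dispersion term, at B3LYP-D3(BJ)/def2-SVP, in electronic energy, the D3(BJ) dispersion term moves the barrier, counted from the minimum at the reactant end of the path, by 0.3 kcal/mol, which counts as about the same. As for the change of functional and basis set, going from B3LYP-D3(BJ)/def2-SVP to M06-2X/def2-TZVP//B3LYP-D3(BJ)/def2-SVP, in electronic energy in the gas phase, lowers the barrier, counted from the minimum at the reactant end of the path, by 1.4 kcal/mol.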